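`N(C)C(=O)Nc1cc(Oc2cncc(OC)c2)[c:5](cn1)[C@H:9]1[CH2:2][O:4][CH2:3][CH2:7][C:6]1([F:8])[F:1]`

I start with the rings. A central pyridine ring carries a urea arm with a methyl end. An oxygen bridge ties it to a second pyridine ring, which bears a methoxy group. Its atom C5 bonds directly to C9 of a saturated ring that holds O4. Here is the drawing: `N(C)C(=O)Nc1cc(Oc2cncc(OC)c2)[c:5](cn1)[C@H:9]1[CH2:2][O:4][CH2:3][CH2:7][C:6]1([F:8])[F:1]`

I trace the moving part: C9-C2-O4-C3-C7-C6. That is the whole saturated ring. F1 and F8 both sit on C6, beside C9. No bond forms or breaks: this is a tetrahydropyran ring moving out of its chair. I take my numbers from a single place. The energies and structures stem from OrbMol v2, a neural network potential.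

The forecaster took the bare oxygen ring as its reference, with a crest like a half-chair and a twist-boat above the chair, and adjusted from there. It judged the start only a little strained: the pyridine ring on C9 stood axial, but O4 carried no hydrogen, so only the axial hydrogen on C7 pressed against it. It also noted that C5 lay anti to F8 and gauche only to F1, which limited crowding around the C9-C6 bond. As the ring flattened, it reasoned, the torsion about that bond had to change, and eclipsing of the aryl group against fluorine would add cost, while loss of the axial contact and the stiffness of the short carbon-oxygen bonds would offset it. It therefore kept the barrier near the parent value or just under it. In the twist-boat it placed the aryl group pseudo-equatorial, clear of the hydrogen on C7, with the carbon-fluorine dipoles and the ring oxygen free to reorient and the aryl group free to turn away from fluorine. That relief, it judged, brought the end form somewhat under the parent gap.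

Now I open the calculation. The chair is the one in which C5 on C9 is axial, F8 on C6 is axial and F1 on C6 is equatorial. From the chair the ring moves to a twist-boat. The potential stands in for ωB97M-V with def2-TZVPD. A chair with an axial group need not be the lower of the ring's two chairs. The zero is the first minimum, in gas-phase electronic energy. What does the ring pay to leave? It pays a barrier of 11.1 kcal/mol. The path was traced from one starting conformer. I hold the forecast against that. On the barrier the forecaster offered 9.5 kcal/mol, which is 1.6 kcal/mol too low. Where does the ring end up? Counted from the start, the final form is 6.2 kcal/mol higher. For end minus start the guess was 4.2 kcal/mol, 2.0 kcal/mol too low. From the end I read a barrier of 4.9 kcal/mol for the way back. I check the ring's shape along the path. The total pucker of the ring reads 0.57 Å at the saddle, against 0.56 Å in the chair and 0.75 Å in the twist-boat. I stop here, with one limit in view. Other ways out of this chair, and the other chair, were not computed.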